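Here is the step, `CC(C)(C)[C:4]1=[CH:5][CH:1]=[CH:8][CH2:9][S:2](=O)(=O)[CH2:7]1>>CC(C)(C)[C:4](/[CH:5]=[CH:1]\[CH:8]=[CH2:9])=[CH2:7].O=[S:2]=O`: how high is its barrier, and what does its transition state look like?

The forecaster thought at once that a conjugated triene plus a very stable small molecule would make this step easy. As drawn, from left to right, this step is a cheletropic loss of sulfur dioxide from a 2,7-dihydrothiepine 1,1-dioxide to a hexa-1,3,5-triene whose middle double bond is cis along the chain.

Now read the drawing with care. Counting round the ring from sulfur gives S2, C9, C8, C1, C5, C4 and C7, seven atoms in all. S2 carries two oxygens and is joined to C7 and C9. The ring holds two double bonds, one between C4 and C5 and one between C1 and C8. The tert-butyl group sits on C4, right next to C7. Two bonds break, C9-S2 and C7-S2, and sulfur departs with both its oxygens as sulfur dioxide. What stays behind is one open carbon chain with C7 and C9 as its methylene ends. C9-C8 rises to a double bond, as do C1-C5 and C4-C7. C8-C1 drops to a single bond, as does C5-C4.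

With the drawing read, we can return to the forecaster. The forecaster inferred a figure for the barrier from the ease of the step. The forecaster reasoned that the tert-butyl group on C4 would ease the loosening of C7-S2. It reasoned too that the new methylene end at C7 would be conjugated with the substituted carbon. The forecaster expected C7-S2 to be stretched further than C9-S2 at the transition state. Both bonds should be clearly elongated there. The forecaster pictured that transition state as central.

Now the calculation can speak to these points one at a time. One convention comes first: unless something else is named, an energy here is a free energy (low modes after Grimme, 1 M) at ωB97M-V/def2-TZVP on geometries from B3LYP-D3(BJ)/def2-SVP in the gas phase, and a barrier is counted from the minimum at the reactant end of the path. For the whole step the calculation gives a reaction energy of 16.9 kcal/mol in free energy (low modes after Grimme, 1 M) between the minima at the two ends of the path at ωB97M-V/def2-TZVP//B3LYP-D3(BJ)/def2-SVP in the gas phase. The step has to cross a barrier in free energy (low modes after Grimme, 1 M) above the minimum at the reactant end of the path at ωB97M-V/def2-TZVP//B3LYP-D3(BJ)/def2-SVP in the gas phase that comes to 34.0 kcal/mol. The blind forecast of 25.0 kcal/mol for the barrier in free energy (low modes after Grimme, 1 M) above the minimum at the reactant end of the path at ωB97M-V/def2-TZVP//B3LYP-D3(BJ)/def2-SVP in the gas phase lies 9.0 kcal/mol under the calculated value.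

The structure at the top of that climb has a single imaginary frequency of 272i cm-1. C9-S2 makes up 39% of the stretching of the two breaking bonds in the imaginary mode, and C7-S2 makes up 61% of the stretching of the two breaking bonds in the imaginary mode.

Next come the two breaking bonds, and the reactant end of the path is the place to begin. The optimised structure has a C9-S2 distance of 1.84 Å at the reactant end of the path and a C7-S2 distance of 1.84 Å. Then comes a C9-S2 distance of 2.51 Å at the transition state. The forecast of 2.27 Å for C9-S2 is 0.24 Å shorter than the calculated value. For the other breaking bond the calculation has a C7-S2 distance of 2.19 Å. The forecast of 2.36 Å for C7-S2 is 0.17 Å longer than the calculated value. The forecast that C7-S2 would be stretched further than C9-S2 does not hold: C9-S2 is the longer bond at the transition state.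

One definition is needed for the next question: the bond orders are of Wiberg's kind, in the IAO basis and the charges are IAO charges, at B3LYP-D3(BJ)/def2-SVP. The bond order of C7-S2 at the transition state, 0.38, is larger than that of C9-S2, 0.21. The carbon chain has moved as well, with a C9-C8 bond order of 1.58 at the transition state, a C1-C5 bond order of 1.52 and a C4-C7 bond order of 1.40. The remaining two chain bonds stand at a C8-C1 bond order of 1.31 and a C5-C4 bond order of 1.32. As for the charge on sulfur, the path opens with S2 with a charge of 1.91 e at the reactant end of the path, and then comes S2 with a charge of 1.48 e at the transition state.

How far have the two breaking bonds come? C9-S2 has made 73% of its change in bond order, and C7-S2 has made 53% of its change in bond order. On average the two breaking bonds stand at 63% of their change in bond order. The pair of bonds has a synchronicity of 0.84 at the transition state. Along the path the bonds change in one stage. The blind forecast that the transition state would be central does not hold: the saddle point is late.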